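Where on its path does the saddle point of `C/[N:2]=[CH:6]/[O:5][c:9]1ccc(F)cn1>>C[N:2]([CH:6]=[O:5])[c:9]1ccc(F)cn1` lie, and where does that put this step among others of its class?

Let me start with the bonds that have to be made and broken. C9-N2 forms and C9-O5 breaks. Two further bonds keep their atoms and change their order: O5-C6 rises to a double bond, and C6-N2 drops to a single bond. Those four bonds are the whole of the change, and they involve just four atoms: C9, N2, O5 and C6.

The step drawn here, read from left to right, is a Chapman rearrangement.

Now let us walk along the structures, atom by atom. The reactant is one neutral molecule, and the product is another neutral molecule with the same atoms, so the two are isomers and nothing enters or leaves. On the left, start at the methyl group, which sits on N2. N2 is double-bonded to C6, C6 carries one hydrogen and a single bond to O5, and O5 links that short chain to C9 of the ring. O5 bears nothing else.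

C9 belongs to a six-membered pyridine ring. One neighbour of C9 in the ring is the ring nitrogen, and the other is a ring carbon with a hydrogen on it. A fluorine sits on the ring carbon directly across from C9, and one ring carbon with its hydrogen separates that position from the ring nitrogen.

On the right, the same ring hangs on N2 through C9. N2 now bears three carbons: the methyl group, C6 and C9. C6 keeps its hydrogen and has become the carbon of a formamide group, with O5 as its carbonyl oxygen. The methyl group, the hydrogen on C6 and the fluorine stay where they are on both sides, and no bond inside the ring stands among those that change. So the pyridine ring has moved from O5 to N2 across the one carbon, C6, that joins them.

How far a bond has come means the share that it has made of its change in Wiberg bond order between the path's two ends; energies are electronic, at B3LYP-D3(BJ)/def2-SVP, in the gas phase, counted from the minimum at the reactant end of the path. 40.0 kcal/mol is the barrier, -24.9 kcal/mol the reaction energy. The saddle point has C9-N2 at 1.86 Å (bond order 0.48) and C9-O5 at 1.74 Å (bond order 0.52). At the saddle point the two forming and breaking bonds have come 45% of their way on the mean; its class, 111 steps computed alike, has a median of 46%, with eight of ten from 45% to 47%: this step lies at the lower edge of that span, within a point of its end. Of these steps the half with a reaction energy of -18.7 kcal/mol or under has its saddle points at a median of 46%, the other half at 46%: within a point of each other: in this class the two halves do not part; this step is of the more downhill half. Its class beside two others computed alike, in the order of their median reaction energies; each gives that median and the median of how far the bonds have come at the saddle points: a diimide reduction of an alkyne, 68 steps: -89.5 kcal/mol, 15%; this step's class, 111 steps: -18.7 kcal/mol, 46%; a [1,5]-sigmatropic hydrogen shift, 528 steps: -3.2 kcal/mol, 49%. Within one point of the median of this step's class: there lie eight of ten or more of its steps, and so much a next step of the class has to allow for.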